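I start at the reactant end of the path. Two separate molecules stand there, and I write the step down before I think about it: `C[C:4](C)=[N+:3]=[N-:6].Fc1ccc([C:2](c2ccccc2)=[S:5])cc1>>C[C:4]1(C)[N:3]=[N:6][C@:2](c2ccccc2)(c2ccc(F)cc2)[S:5]1`.

The step drawn here, read from left to right, is a 1,3-dipolar cycloaddition of a diazo compound to a thiocarbonyl group.

The other way round in which these two partners could join is not computed here, so this calculation says nothing on which way round is preferred.

I read the left partner. C4 carries two methyl groups and is doubly bonded to N3. N3 is doubly bonded to N6. N3 bears the positive charge, N6 the negative one. The chain C4, N3, N6 has a carbon at one end and a nitrogen at the other.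

Now the right partner. C2 carries a phenyl ring and a fluorine-bearing phenyl ring. C2 is doubly bonded to S5. S5 has no other bond.

Now the far side of the arrow. The product holds one five-membered ring. I walk round it: C4 to N3, N3 to N6, N6 to C2, C2 to S5, S5 back to C4. C4 keeps its two methyl groups. C2 keeps both of its rings. N3 and N6 are joined by a double bond and carry no charge.

I commit to the bond list. Two bonds form. C4-S5 forms. N6-C2 forms. C4-N3 drops to a single bond. S5-C2 drops to a single bond. I keep my eye on C4-S5 and N6-C2 from here on.

I need energies now. Barriers are counted from the complex of the two partners; unless something else is named they are given in electronic energy, in the gas phase, at B3LYP-D3(BJ)/def2-SVP. I need a measure for the bonds as well. By bond order is meant the Wiberg bond order in the IAO basis, by charge the IAO charge.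

I go to the atom pairs C4 and S5, N6 and C2, at the start of the stretch. At 2% of the stretch of the path in which the bonds change the electronic energy at B3LYP-D3(BJ)/def2-SVP in the gas phase is 1.3 kcal/mol above the complex of the two partners, with C4-S5 at 2.94 Å (bond order 0.06), N6-C2 at 2.86 Å (0.05).

The path runs in one stage.

How high is the barrier? The calculation gives a 6.1 kcal/mol barrier in electronic energy above the complex of the two partners at B3LYP-D3(BJ)/def2-SVP in the gas phase. Right beside it stands a 6.2 kcal/mol barrier in electronic energy above the complex of the two partners at ωB97M-V/def2-TZVP//B3LYP-D3(BJ)/def2-SVP in the gas phase.

Where does the transition state lie? The transition state lies at 49% of the stretch of the path in which the bonds change.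

How far have the two forming bonds come there? The two forming bonds have made 33% of their change in bond order at the transition state, on average: by that measure (under 40% early, over 60% late) it is early; where it lies on the way, in per cent of the stretch, is another measure.

I read C4-S5 and N6-C2 at that point. At 49% of the stretch of the path in which the bonds change the electronic energy at B3LYP-D3(BJ)/def2-SVP in the gas phase is 6.1 kcal/mol above the complex of the two partners, with C4-S5 at 2.40 Å (bond order 0.35), N6-C2 at 2.31 Å (0.27).

At 49% of that stretch the path is not yet at its end: the energy there lies 23.3 kcal/mol above the minimum at the product end of the path. The step as a whole comes out with a -17.2 kcal/mol reaction energy in electronic energy between the minima at the two ends of the path at B3LYP-D3(BJ)/def2-SVP in the gas phase. With the geometries unchanged, a better level, ωB97M-V/def2-TZVP, gives this step a reaction energy of -28.0 kcal/mol.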